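`COc1c[cH:3][n:6]2c(c1)n[cH:1][c:4]2-[c:5]1[cH:2]cc(NC(=O)c2ccc([N+](=O)[O-])o2)c[c:7]1OC` is compound P. I start at the far end, on the nitro group, which sits on a furan ring. That furan carries an amide on the ring carbon across the oxygen from the nitro group, and the amide nitrogen is bonded to a benzene ring. Walking round that benzene ring brings me to C5, and the bond from C5 reaches C4 of a fused ring system, an imidazole ring sharing an edge with a pyridine ring that has its own methoxy group. The origin of the structures and energies is OrbMol v2 (a neural network potential). All the geometry in these notes comes from that source, and I read each molecule the same way: walk in, label the neighbours, follow the turn. In each the step is a biaryl-type turn through the plane. Around C4-C5 of compound P, C7 bears a methoxy group, C2 bears a hydrogen, N6 belongs to a fused ring and C1 bears a hydrogen. In the flat form of compound P N6 lines up with C2, and C1 with C7. The angle between the two ring planes of compound P moves from about 45° through 0° at the top to about 45°. On the edge where N6 of compound P faces C2, the closest contact at the top is H3···H2 at 1.66 Å.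

`CO[c:15]1ccc(CN2CCC(C)CC2)[cH:11][c:12]1-[c:10]1[c:13]([O:14]C)ccc[cH:16]1` is compound Q. This time the walk begins at the methyl group on a piperidine ring. Across that ring sits the ring nitrogen, and a methylene link joins it to a benzene ring. The methylene carbon is attached to the ring carbon next to C11, and C11 leads on to C12, which is bonded to C10 of a further benzene ring. Of the four atoms beside the axis of compound Q, C15 bears a methoxy group, C11 bears a hydrogen, C13 bears a methoxy group and C16 bears a hydrogen. At the top C13 of compound Q faces C11 and C16 faces C15. The twist about C10-C12 of compound Q moves from about 55° through 1° at the top to about 60°. On the edge where C13 of compound Q faces C11, the closest contact at the top is O14···H11 at 1.91 Å.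

`COC(=[O:20])[c:21]1[nH]c2cc(OC)cc[c:22]2[c:19]1-[c:23]1[c:17](OC)ccc[cH:24]1` is compound R. Here I set off from the methyl of a methyl ester and go through the ester oxygen to the carbonyl carbon, with O20 as its doubly bonded oxygen. The walk then enters an indole at C21, whose neighbouring ring nitrogen carries a hydrogen and whose benzene half holds a methoxy group. From C21 I step to C19, and C19-C23 links the indole to a benzene ring. Around C19-C23 of compound R, C21 bears an acyl carbon, C22 belongs to a fused ring, C17 bears a methoxy group and C24 bears a hydrogen. In the flat form of compound R C21 lines up with C24, and C22 with C17. The angle between the two ring planes of compound R is about 55° at the outset, 4° at the top and about 60° at the finish. Where C21 of compound R passes C24, O20···H24 closes to 2.01 Å at the top.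

These molecules differ in more than the groups next to the axis. With all the drawings labelled, how do the barriers rank? The potential stands in for ωB97M-V in def2-TZVPD. Now for the energy ledger, taken in drawing order. The scale is gas-phase electronic energy, from the first minimum. The ledger opens with a 6.2 kcal/mol barrier for compound P, and after it comes a climb of 11.2 kcal/mol to the saddle point for compound Q. The last entry is a barrier of 17.0 kcal/mol for compound R. A single starting conformer stands behind each barrier. The end minus the start of compound P comes to 0.0 kcal/mol, and the two count as level. The step of compound Q ends 1.5 kcal/mol above its start. The end of compound R lies at 0.0 kcal/mol against the start, which counts as level. Each molecule has one computed saddle point here, and more may exist. Lining up the entries in my notes gives the ordering to carry away. From the lowest barrier to the highest the order is compound P, compound Q, compound R.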